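Trust the drawing first, and only as far as it goes. The reaction as drawn is `C[C:2]#[N+:6][N-:9]c1ccc(C#N)cc1.N#CC[N:3]=[CH2:7]>>C[C:2]1=[N:6][N:9](c2ccc(C#N)cc2)[CH2:7][N:3]1CC#N`. On the left stands the nitrile imine: C2 carries a methyl group and is drawn triple to N6, which holds the formal positive charge, and N9, with the formal negative charge, carries a benzene ring that has a cyano group in the para position. Beside it stands the imine: N3 carries a cyanomethyl group, whose cyano group is joined to N3 through one methylene carbon, and C7 is a methylene end, drawn double to N3.

The step drawn here, read from left to right, is a 1,3-dipolar cycloaddition of a nitrile imine to an imine.

The drawing commits to this much: C2-N3 forms and N9-C7 forms. Each new bond joins one end of the nitrile imine to one end of the imine. N6 stands between C2 and N9 and takes up no new partner. N3-C7 drops to a single bond. C2-N6 is drawn double on the right. The product holds a new ring of five members, and the methyl group, the benzene ring and both cyano groups stand outside that ring.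

Heights and distances need a calculation. The level is B3LYP-D3(BJ)/def2-SVP in the gas phase, the energies are given in electronic energy and a barrier is counted from the complex of the two partners, unless something else is named. By bond order is meant the Wiberg bond order in the IAO basis, by charge the IAO charge.

Now the atoms that are to meet: C2 with N3, and N9 with C7. How far apart do those two pairs stand near the start of the stretch in which the bonds change, and at what energy? In the calculation, 2% of the way along the stretch of the path in which the bonds change, the electronic energy at B3LYP-D3(BJ)/def2-SVP in the gas phase lies 6.0 kcal/mol above the complex of the two partners; C2-N3 measures 2.62 Å (bond order 0.05), N9-C7 measures 2.57 Å (0.08).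

Where, then, is the transition state? By the calculation, the transition state lies at 26% of the stretch of the path in which the bonds change. What have C2-N3 and N9-C7 made of their change in bond order there? The two forming bonds have made 22% of their change in bond order at the transition state, on average: by that measure (under 40% early, over 60% late) it is early; where it lies on the way, in per cent of the stretch, is another measure.

How high does that transition state stand? The calculation gives a barrier of 9.5 kcal/mol above the complex of the two partners, in electronic energy at B3LYP-D3(BJ)/def2-SVP in the gas phase. Right beside it stands a barrier of 12.2 kcal/mol above the complex of the two partners, in electronic energy at ωB97M-V/def2-TZVP//B3LYP-D3(BJ)/def2-SVP in the gas phase. Along the path the bonds change in one stage.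

A sceptic still wants the atoms themselves. What do C2-N3 and N9-C7 measure at the middle of the stretch, and where is the energy there? On the computed path, 50% of the way along the stretch of the path in which the bonds change, the electronic energy at B3LYP-D3(BJ)/def2-SVP in the gas phase lies 3.9 kcal/mol below the complex of the two partners; C2-N3 measures 1.66 Å (bond order 0.79), N9-C7 measures 2.13 Å (0.48). As computed, from the point at 50% of that stretch the energy has 44.5 kcal/mol yet to fall to the minimum at the product end of the path. The computed step has a reaction energy of -48.4 kcal/mol between the minima at the two ends of the path, in electronic energy at B3LYP-D3(BJ)/def2-SVP in the gas phase.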